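`C=C/[CH:4]=[N+:9](/C)[O-:2].C/[N:8]=[CH:3]/CC(F)(F)F`

Let us stand at the board and read the drawing slowly, with no numbers yet. In the nitrone, C4 carries a vinyl group and one hydrogen, and it is double-bonded to N9. N9 carries a methyl group and O2, with the positive formal charge on N9 and the negative one on O2. So C4, N9 and O2 make a chain of three atoms. In the imine, N8 carries a methyl group and is double-bonded to C3. C3 carries one hydrogen and a methylene, and that methylene leads on to a trifluoromethyl group. The reaction as drawn is `C=C/[CH:4]=[N+:9](/C)[O-:2].C/[N:8]=[CH:3]/CC(F)(F)F>>C=C[C@@H:4]1[N:9](C)[O:2][N:8](C)[C@H:3]1CC(F)(F)F`. As drawn, from left to right, this step is a 1,3-dipolar cycloaddition of a nitrone to an imine. This way round is one of two ways in which these two partners could add; calculation alone does not settle which way such partners take in an experiment.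

Now we read across the arrow. C4 is joined to C3 on the right, and O2 is joined to N8, so two bonds form, C4-C3 and O2-N8. C4-N9 drops to a single bond, and C3-N8 drops to a single bond. On the right the formal charges on N9 and O2 are gone. Walking round the drawn product we pass C4, N9, O2, N8 and C3 and come back to C4: a ring of five atoms, with the vinyl group on C4, the methylene on C3 and a methyl group on each nitrogen. The transition state of this path is exo.

Before we walk the path, two conventions. The setting, unless another is named: electronic energy, B3LYP-D3(BJ)/def2-SVP, the gas phase, with a barrier measured from the complex of the two partners. The bond orders are of Wiberg's kind, in the IAO basis. The path runs in one stage. We put our pens on C4, C3, O2 and N8: 4% into the stretch of the path in which the bonds change, the electronic energy at B3LYP-D3(BJ)/def2-SVP in the gas phase stands at 14.2 kcal/mol above the complex of the two partners; C4-C3 is 2.58 Å long (bond order 0.06), O2-N8 is 2.49 Å long (0.05).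

Where does the transition state lie? The transition state is reached at 58% of the stretch of the path in which the bonds change. How far have the two forming bonds come there? The two forming bonds have made 52% of their change in bond order at the transition state, on average: by that measure (under 40% early, over 60% late) it is central; where it lies on the way, in per cent of the stretch, is another measure. How high is the barrier? The calculation finds a barrier that comes to 32.6 kcal/mol in electronic energy above the complex of the two partners at B3LYP-D3(BJ)/def2-SVP in the gas phase. Beside it stands a barrier that comes to 34.1 kcal/mol in electronic energy above the complex of the two partners at ωB97M-V/def2-TZVP//B3LYP-D3(BJ)/def2-SVP in the gas phase.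

We return to C4-C3 and O2-N8 at that saddle point: 58% into the stretch of the path in which the bonds change, the electronic energy at B3LYP-D3(BJ)/def2-SVP in the gas phase stands at 32.6 kcal/mol above the complex of the two partners; C4-C3 is 1.90 Å long (bond order 0.56), O2-N8 is 2.07 Å long (0.38). At 58% of that stretch the path is not yet at its end: the energy there lies 12.7 kcal/mol above the minimum at the product end of the path. The calculation has a reaction energy of 19.9 kcal/mol in electronic energy between the minima at the two ends of the path at B3LYP-D3(BJ)/def2-SVP in the gas phase.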